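`N#CC/[CH:1]=[CH:3]\[CH2:7][O:8][CH:5]=[CH2:6]>>N#CC[C@@H:1]([CH2:6][CH:5]=[O:8])[CH:3]=[CH2:7]`

`C[Si](C)(C)C/[CH:1]=[CH:3]\[CH2:7][O:8][CH:5]=[CH2:6]>>C[Si](C)(C)C[C@@H:1]([CH2:6][CH:5]=[O:8])[CH:3]=[CH2:7]`

The two reactions drawn here belong to one class: read from left to right, each is a Claisen-type [3,3]-sigmatropic rearrangement of an allyl vinyl or allyl aryl ether, sulfide or amine.

What stays the same in the cyanomethyl member and the (trimethylsilyl)methyl member is a chain of six atoms: C6, C5, O8, C7, C3 and C1. A vinyl group, made of C5 and C6, stands on the ether oxygen O8, and O8 is joined through the methylene carbon C7 to C3, which is double-bonded to C1. Each reactant is an allyl vinyl ether. In both reactions, the C6-C1 bond forms and the O8-C7 bond breaks. In the same step, C5-O8 rises to a double bond, C7-C3 rises to a double bond, C6-C5 drops to a single bond and C3-C1 drops to a single bond. The one group that is changed stands on C1, an atom that gains a bond: it is a cyanomethyl group in the cyanomethyl member and a (trimethylsilyl)methyl group in the (trimethylsilyl)methyl member. Each product is an aldehyde, in which C5 bears the carbonyl oxygen O8 and is joined through C6 to C1. C1 also carries a hydrogen, the changed group and a vinyl group made of C3 and C7, and it is a stereocentre in each product.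

A gap is called only where it is larger than 1.0 kcal/mol; the energies at both levels rest on the geometries optimised at B3LYP-D3(BJ)/def2-SVP; every barrier below is an electronic energy in the gas phase; a barrier means, for both members, the height above the reactant at its lowest located minimum.

The barriers at M06-2X/def2-TZVP are 34.2 kcal/mol for the cyanomethyl member and 35.4 kcal/mol for the (trimethylsilyl)methyl member; the gap is 1.2 kcal/mol, and the lower barrier is the cyanomethyl member's.

The cyanomethyl member comes to a barrier of 33.3 kcal/mol at ωB97M-V/def2-TZVP, the (trimethylsilyl)methyl member to one of 34.4 kcal/mol, a gap of 1.1 kcal/mol with the cyanomethyl member as the lower.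

The barriers move by -0.9 kcal/mol for the cyanomethyl member and by -1.0 kcal/mol for the (trimethylsilyl)methyl member between M06-2X/def2-TZVP and ωB97M-V/def2-TZVP; taken as the (trimethylsilyl)methyl member's barrier less the cyanomethyl member's, the gap is +1.2 kcal/mol at M06-2X/def2-TZVP and +1.1 kcal/mol at ωB97M-V/def2-TZVP, a move of 0.1 kcal/mol.

Over 1,459 counted pairs, made of 1,490 reactions of this class, the median size of a barrier's move is 1.2 kcal/mol, that of a gap's move 0.2 kcal/mol; 0.4 kcal/mol or less holds for eight of ten gaps; counted over the 820 pairs whose gap is called at M06-2X/def2-TZVP: the same order at ωB97M-V/def2-TZVP in 753, the other order in none, too close to call in 67; this pair is one of those counted.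

Should a further pair of this class come up, the gap at M06-2X/def2-TZVP stands for the gap at ωB97M-V/def2-TZVP, give or take 0.4 kcal/mol in eight cases of ten; a barrier by itself moves by 1.2 kcal/mol in the median, at least twice as far as a gap (0.2 kcal/mol); the 0.4 kcal/mol comes from the spread of the gaps' moves and holds nothing of the error of either level.

This pair's own move of the gap, 0.1 kcal/mol, lies within the 0.4 kcal/mol of eight in ten; the pair's order holds: the cyanomethyl member has the lower barrier at M06-2X/def2-TZVP and at ωB97M-V/def2-TZVP.

How often such an estimate holds was counted on some computed cases of the class; for further cases it may hold less often.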